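`C/[CH:9]=[CH:5]/N.[H]/N=[CH:8]/[NH2:4]`

The bonds that change as drawn: C9-C8 forms, C5-N4 forms, N4-C8 breaks. I start there and keep the list short.

Now the structures. One partner is `C/[CH:9]=[CH:5]/N`. It has a carbon-carbon double bond between C9 and C5. C9 carries a methyl group. C5 carries an amino group. The other partner is `[H]/N=[CH:8]/[NH2:4]`. Here C8 sits between an imine nitrogen and the amino nitrogen N4.

The product is `[H]/N=[CH:8]/[CH:9](C)[CH:5](N)[NH2:4]`. I read it atom by atom. C8 keeps its imine nitrogen and is now attached to C9. N4 has left C8 and is attached to C5. C5 now carries two amino groups. C5-C9 drops to a single bond. So the amino group and the imine carbon end up on neighbouring carbons of what was the alkene.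

Four atoms do the work: C9, C8, N4, C5. At the transition state the reacting atoms form a ring of four atoms.

My questions. How high is the barrier? Where on the path does the transition state lie? Do the three bonds change in one stage? Which of them moves ahead of which?

Conventions next, then I walk the path. For the energies, barriers are counted from the complex of the two partners; unless something else is named they are given in electronic energy, in the gas phase, at B3LYP-D3(BJ)/def2-SVP. For the bonds, bond orders are Wiberg bond orders in the IAO basis.

I begin at the reactant end. What I want to see there is the distance between the two carbons, the distance between C5 and N4, and the state of the bond that has to go. In the calculation, 1% into the stretch of the path in which the bonds change, the electronic energy at B3LYP-D3(BJ)/def2-SVP in the gas phase stands at 14.8 kcal/mol above the complex of the two partners; C9-C8 is 2.54 Å long (bond order 0.05), C5-N4 is 2.62 Å long (0.01), N4-C8 is 1.41 Å long (1.07).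

Next stop: the top. I ask where it lies. The computed path says that the transition state comes at 54% of the stretch of the path in which the bonds change. By a second yardstick, judged by how far the bond changes have come, the transition state is central.

Now the height. The climb comes out as a barrier in electronic energy above the complex of the two partners at B3LYP-D3(BJ)/def2-SVP in the gas phase that comes to 53.4 kcal/mol. On the same geometries, the second level yields a barrier in electronic energy above the complex of the two partners at ωB97M-V/def2-TZVP//B3LYP-D3(BJ)/def2-SVP in the gas phase that comes to 54.2 kcal/mol.

I move on to the product side. The thing to look at now is N4: what it still has with C8 and what it already has with C5. I also check the new carbon-carbon link. There, 74% into the stretch of the path in which the bonds change, the electronic energy at B3LYP-D3(BJ)/def2-SVP in the gas phase stands at 39.3 kcal/mol above the complex of the two partners; C9-C8 is 1.60 Å long (bond order 0.90), C5-N4 is 1.60 Å long (0.84), N4-C8 is 1.74 Å long (0.49).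

That leaves the questions of sequence. On the stages, along the path the bonds change in one stage. For the two new bonds, along the path C5-N4 lags behind C9-C8. For the bond that goes, along the path N4-C8 lags behind C9-C8.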